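In `O=C[C:4]#[N+:2][S-:9].CC(C)(C)[C:3]#[CH:6]>>CC(C)(C)[c:3]1[s:9][n:2][c:4](C=O)[cH:6]1`, which bonds have to change, and how high is the barrier on the way?

Two bonds have to be made, C4-C6 and S9-C3, and no bond has to break. Alongside them, C4-N2 and C6-C3 give up bond order: each is drawn as a triple bond on the left and stands as a ring bond on the right.

Take the two partners in turn. The left-hand molecule is a nitrile sulfide: a chain of three atoms, C4, N2 and S9, with a formal plus charge on N2, a formal minus charge on S9 and a formyl group on C4. The right-hand molecule is a terminal alkyne, in which C3 carries the tert-butyl group and C6 carries the hydrogen. The two ends of the chain, C4 and S9, are the atoms that gain a new bond, and C3 and C6 are the atoms they gain it to. Two pairings of these ends exist, and the product as drawn has S9 on C3 and C4 on C6.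

Now walk round the product: from C3 to S9, on to N2, on to C4, on to C6 and back to C3. That makes five atoms, so a five-membered ring closes, an isothiazole. The tert-butyl group stands on the ring carbon beside sulfur, the formyl group stands on the ring carbon beside nitrogen, and C6 keeps its hydrogen between them. The nitrogen-sulfur bond is present on both sides of the arrow. The formal charges on N2 and S9 are gone on the right, where the product is drawn neutral at every atom. What remains is the saddle point between the two sides.

No structure was relaxed in a solvent: each number there rests on single points at the gas-phase geometries and is set against the gas phase; energies are electronic, at B3LYP-D3(BJ)/def2-SVP, the barrier counted from the complex of the two partners; 0.5 kcal/mol or less counts as about the same. For this ring closure the calculation finds a barrier of 6.3 kcal/mol in the gas phase. That saddle point is the one on the way to C4-C6 and S9-C3 in the same step. In the conductor-like model acetonitrile raises the barrier by 1.3 kcal/mol and toluene raises it by 0.7 kcal/mol. In SMD acetonitrile raises the barrier by 1.7 kcal/mol and toluene raises it by 0.9 kcal/mol. Which of the two continuum models is used, the conductor-like one or SMD, moves the barrier by no more than 0.5 kcal/mol for either solvent. The charges are IAO charges. The labelled atoms are C3 and C6 of the alkyne and C4, N2 and S9 of the nitrile sulfide, and the bonds that change at them are C4-C6 and S9-C3, which form, and C4-N2 and C6-C3, the two drawn as triple bonds on the left. The labelled atoms bear about as much charge, whatever its sign, at the transition state as at the reactant end of the path. Take 100 steps computed alike whose labelled atoms bear about as much charge, signs aside, at the transition state: acetonitrile in the conductor-like model lowers the barrier in 48 of them, leaves it about the same in 35 and raises it in 17; this step is among the 17 with the higher barrier; in SMD acetonitrile raises this step's barrier.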